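`O=[N+]([O-])c1ccc([C:1]#[N+:9][O-:8])cc1.CC(=O)[C:3]#[CH:7]`

Five atoms make up the ring in which the bonds change: C1, N9 and O8 on one partner, C3 and C7 on the other. The reaction as drawn is `O=[N+]([O-])c1ccc([C:1]#[N+:9][O-:8])cc1.CC(=O)[C:3]#[CH:7]>>CC(=O)[c:3]1[o:8][n:9][c:1](-c2ccc([N+](=O)[O-])cc2)[cH:7]1`. One partner, `O=[N+]([O-])c1ccc([C:1]#[N+:9][O-:8])cc1`, carries a benzene ring with a nitro group at the ring position opposite the one that bears C1; C1 is bonded to N9 and N9 to O8, with a formal positive charge on N9 and a formal negative charge on O8. The other partner, `CC(=O)[C:3]#[CH:7]`, has a triple bond between C3 and C7; C3 bears the acetyl group and C7 bears a hydrogen. The step drawn here, read from left to right, is a 1,3-dipolar cycloaddition of a nitrile oxide to an alkyne. In the drawing two bonds form, C1-C7 and O8-C3. The bond C1-C7 joins the carbon that bears the benzene ring to the carbon that bears the hydrogen. The bond O8-C3 joins the oxygen to the carbon that bears the acetyl group. C1 and O8 are the two ends of the chain C1, N9, O8, and C3 and C7 are the two ends of the triple bond, so the two new bonds close a ring. In the product, `CC(=O)[c:3]1[o:8][n:9][c:1](-c2ccc([N+](=O)[O-])cc2)[cH:7]1`, N9 stays bonded to both O8 and C1, C3 stays bonded to C7, and the acetyl group stands on C3, next to O8. C1-N9 and C7-C3 are drawn as triple bonds on the left of the arrow, and on the right each lies inside the new ring.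

The path is now read from the reactant end to the product end. The setting, unless another is named: electronic energy, B3LYP-D3(BJ)/def2-SVP, the gas phase, with a barrier measured from the complex of the two partners. Bond orders are Wiberg bond orders in the IAO basis. The pairs of atoms to look at are C1 with C7 and O8 with C3: the point at 1% of the stretch of the path in which the bonds change has an electronic energy at B3LYP-D3(BJ)/def2-SVP in the gas phase of 9.1 kcal/mol above the complex of the two partners, with 2.47 Å for C1-C7 (bond order 0.08), 2.63 Å for O8-C3 (0.05).

Where on the path does the transition state lie? 22% of the stretch of the path in which the bonds change lies before the transition state. How high does it stand? The calculation gives a barrier of 13.0 kcal/mol at B3LYP-D3(BJ)/def2-SVP in the gas phase, in electronic energy, above the complex of the two partners. Beside it stands a barrier of 15.8 kcal/mol at ωB97M-V/def2-TZVP//B3LYP-D3(BJ)/def2-SVP in the gas phase, in electronic energy, above the complex of the two partners. How far have the two forming bonds come at the transition state? At the transition state the two forming bonds stand, on average, at 18% of their change in bond order; under 40% counts as early and over 60% as late, so it is early; the per cent of the stretch measures something else, the place on the way.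

Do C1-C7 and O8-C3 change together or one after the other? Along the path C1-C7 changes before O8-C3. On the computed path, C1-C7 reaches half of its change at 40% of the stretch of the path in which the bonds change, and O8-C3 reaches half of its change at 61% of that stretch. Along the path the bonds change in one stage.

Then the eye returns to C1 with C7 and to O8 with C3: the point at 77% of the stretch of the path in which the bonds change has an electronic energy at B3LYP-D3(BJ)/def2-SVP in the gas phase of 32.7 kcal/mol below the complex of the two partners, with 1.52 Å for C1-C7 (bond order 1.07), 1.82 Å for O8-C3 (0.76). At 77% of that stretch the path is not yet at its end: the energy there lies 47.6 kcal/mol above the minimum at the product end of the path. The step has a reaction energy of -80.3 kcal/mol at B3LYP-D3(BJ)/def2-SVP in the gas phase, in electronic energy, between the minima at the two ends of the path.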